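`Fc1ccc([C:2]2=[C:1](C(F)(F)F)[CH2:8][N:4]=[N:6][CH2:3]2)cc1`

C8-N4 and C3-N6 are the two bonds that have to break in `Fc1ccc([C:2]2=[C:1](C(F)(F)F)[CH2:8][N:4]=[N:6][CH2:3]2)cc1>>Fc1ccc([C:2]([C:1](C(F)(F)F)=[CH2:8])=[CH2:3])cc1.[N:4]#[N:6]`. As drawn, from left to right, this step is a retro-Diels-Alder loss of dinitrogen from a 3,6-dihydropyridazine to a diene.

What is the molecule on the left? It is a six-membered ring of four carbon atoms and two nitrogen atoms. The two nitrogens are neighbours, joined by a double bond, and the ring carries one carbon-carbon double bond across from them.

How are the ring atoms linked? N4 is bound to the methylene carbon C8, and N6 to the methylene carbon C3. C8 is bound to C1 and C3 to C2, while C1 and C2 share the ring double bond.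

What stands on the reacting carbons? C1 bears the trifluoromethyl group and C2 the para-fluorophenyl group. C8 and C3 each bear two hydrogens.

What stands on the right? There are two molecules: the open-chain diene `[CH2:3]=[C:2]([C:1](=[CH2:8])C(F)(F)F)c1ccc(F)cc1` and dinitrogen, `N#N`. The carbon chain of the diene runs C8, C1, C2, C3, with C8 and C3 as its methylene ends.

Which other bonds change as drawn? C8-C1 rises to a double bond. C2-C3 rises to a double bond. C1-C2 drops to a single bond. N6-N4 rises to a triple bond. The product side has no bond between atoms that were unbonded on the left.

A reaction energy is the difference between the separate, relaxed molecules of the two sides; both levels are run on one set of geometries, from B3LYP-D3(BJ)/def2-SVP; all energies are electronic energies in the gas phase. The reaction energy of this step is -37.3 kcal/mol at M06-2X/def2-TZVP, -36.0 kcal/mol at ωB97M-V/def2-TZVP: the reaction energy shifts by +1.3 kcal/mol. Among the 345 steps counted for this class, shifts run from +0.6 kcal/mol to +1.8 kcal/mol in eight cases of ten, with a median of +1.1 kcal/mol; among those counted, this step lies inside that span. As to a further step of the class, the estimate of the reaction energy at ωB97M-V/def2-TZVP is the value at M06-2X/def2-TZVP plus 1.1 kcal/mol, give or take 0.7 kcal/mol, as far as that span reaches from the median; the margin is on the shift between the two levels alone, not on how accurate either level is. Applied to this step, the rule turns -37.3 kcal/mol into -36.2 kcal/mol (plus 1.1 kcal/mol); the value computed at ωB97M-V/def2-TZVP is -36.0 kcal/mol, a gap of 0.2 kcal/mol, inside the margin.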